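Question: for the addition of `C=C(C)[N+](=O)[O-]` to `c1ccoc1`, what does the barrier amount to in each kind of energy?

Start from the drawn structures, `o1[cH:4][cH:6][cH:1][cH:3]1.C[C:5]([N+](=O)[O-])=[CH2:2]>>C[C@:5]1([N+](=O)[O-])[C@@H:3]2O[C@@H:4]([CH:6]=[CH:1]2)[CH2:2]1`. In the five-membered ring of the diene, C4 and C3 each sit next to the ring oxygen, and C6 and C1 lie between them. In the alkene, C5 bears a methyl group and a nitro group, while C2 is a bare methylene end. The bonds C4-C2 and C3-C5 form. C6-C1 rises to a double bond, and C2-C5 drops to a single bond. The reacting atoms form a ring of six atoms at the saddle point, and the path is endo.

The forecaster reasoned that the ring would be a reluctant diene, and that this should keep both the barrier up and the energy release down. It reasoned that the nitro group should make the alkene reactive, while the methyl group on the same carbon was expected to work against this. The forecaster thought that the bridged product should lie only moderately below the starting molecules.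

An energy now needs its convention: barriers are counted from the separated molecules; unless something else is named they are given in electronic energy, in the gas phase, at ωB97M-V/def2-TZVP//B3LYP-D3(BJ)/def2-SVP. For the saddle point the calculation finds a barrier of 18.0 kcal/mol in electronic energy above the separated molecules at ωB97M-V/def2-TZVP//B3LYP-D3(BJ)/def2-SVP in the gas phase. On the height of the climb, the blind forecast of 17.5 kcal/mol for the barrier in electronic energy above the separated molecules at ωB97M-V/def2-TZVP//B3LYP-D3(BJ)/def2-SVP in the gas phase was 0.5 kcal/mol too low, which counts as a hit. The product side comes with a reaction energy in electronic energy between the separate, relaxed molecules of the two sides at ωB97M-V/def2-TZVP//B3LYP-D3(BJ)/def2-SVP in the gas phase that comes to -16.1 kcal/mol. The blind forecast of -12.0 kcal/mol for the reaction energy in electronic energy between the separate, relaxed molecules of the two sides at ωB97M-V/def2-TZVP//B3LYP-D3(BJ)/def2-SVP in the gas phase was 4.1 kcal/mol too high.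

Now the kinds of energy, one by one. As the next kind, going from electronic energy to electronic energy with zero-point energy at B3LYP-D3(BJ)/def2-SVP in the gas phase raises the barrier, counted from the separated molecules, by 1.5 kcal/mol. Thermal terms come next: going from electronic energy to enthalpy at B3LYP-D3(BJ)/def2-SVP in the gas phase moves the barrier, counted from the separated molecules, by 0.8 kcal/mol, which counts as about the same. The free energy is a barrier of 32.3 kcal/mol in free energy (harmonic, 1 atm) above the separated molecules at ωB97M-V/def2-TZVP//B3LYP-D3(BJ)/def2-SVP in the gas phase. With the low modes treated differently, the same saddle point has a barrier of 32.4 kcal/mol in free energy (low modes after Grimme, 1 atm) above the separated molecules at ωB97M-V/def2-TZVP//B3LYP-D3(BJ)/def2-SVP in the gas phase. The standard state of a free energy for dissolved species is a fixed concentration of one mole per litre in place of a fixed gas pressure. Quoted for that state, the climb is a barrier of 30.4 kcal/mol in free energy (harmonic, 1 M) above the separated molecules at ωB97M-V/def2-TZVP//B3LYP-D3(BJ)/def2-SVP in the gas phase.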